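Notes to self on this step, starting at the reactant end. The two partners are the ketene `C[C:8](=[C:4]=O)C(C)C` and the aldehyde `[O:9]=[CH:7]C1CC1`. In the ketene, C8 carries a methyl group and an isopropyl group and is double-bonded to C4; C4 is double-bonded in turn to its terminal oxygen. In the aldehyde, C7 carries a hydrogen and the cyclopropyl ring and is double-bonded to O9.

The labelled reaction is `CC(C)[C:8](C)=[C:4]=O.C1CC1[CH:7]=[O:9]>>CC(C)[C@@:8]1(C)[C:4](=O)[O:9][C@@H:7]1C1CC1`. Now read the product, `CC(C)[C@@:8]1(C)[C:4](=O)[O:9][C@@H:7]1C1CC1`. C8, C4, O9 and C7 form a four-membered ring, closed by one oxygen and three carbons. Two bonds form: C8-C7 and C4-O9. C8-C4 drops to a single bond, and C7-O9 drops to a single bond too. C4 keeps its terminal oxygen as a carbonyl group and now also holds O9. C8 ends up with four carbon neighbours: the methyl carbon, the isopropyl group, C4 and C7. C7 ends up with its hydrogen, the cyclopropyl ring, C8 and O9. The cyclopropyl ring and the isopropyl group stay intact as drawn.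

For the numbers on the bonds, the charges are IAO charges and the bond orders are of Wiberg's kind, in the IAO basis. Three questions for the path. Where does the transition state lie? How high is it? Do C8-C7 and C4-O9 change together or one after the other?

For the energies, energies are given in electronic energy at B3LYP-D3(BJ)/def2-SVP in the gas phase, unless something else is named, and a barrier is counted from the complex of the two partners. At the reactant end, look at the distances between the atoms that end up bonded: 1% into the stretch of the path in which the bonds change, the electronic energy at B3LYP-D3(BJ)/def2-SVP in the gas phase stands at 17.7 kcal/mol above the complex of the two partners; C8-C7 is 2.63 Å long (bond order 0.04), C4-O9 is 2.25 Å long (0.07).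

Next, look at the top of the climb and its place along the path: the transition state comes at 26% of the stretch of the path in which the bonds change. Judged by how far the bond changes have come, the transition state is early. The climb to that saddle point comes out as a 29.9 kcal/mol barrier in electronic energy above the complex of the two partners at B3LYP-D3(BJ)/def2-SVP in the gas phase, set beside a 31.4 kcal/mol barrier in electronic energy above the complex of the two partners at ωB97M-V/def2-TZVP//B3LYP-D3(BJ)/def2-SVP in the gas phase.

On the product side of the saddle point, take the same two contacts again, now between C8 and C7 and between C4 and O9: 51% into the stretch of the path in which the bonds change, the electronic energy at B3LYP-D3(BJ)/def2-SVP in the gas phase stands at 18.9 kcal/mol above the complex of the two partners; C8-C7 is 2.06 Å long (bond order 0.64), C4-O9 is 1.44 Å long (0.85).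

That leaves the third question, the sequence of the two new bonds. C4-O9 is half changed at 31% of the stretch of the path in which the bonds change, and C8-C7 is half changed at 38% of that stretch. Along the path the bonds change in one stage.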